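`CC(=O)c1ccc[n:2][c:9]1[N:6]=[N+:1]=[N-:8]`

Which bonds have to be made and broken among the labelled atoms N2, C9, N6, N1 and N8? Read them off the step as drawn: `CC(=O)c1ccc[n:2][c:9]1[N:6]=[N+:1]=[N-:8]>>CC(=O)c1ccc[n:2]2[c:9]1[n:6][n:1][n:8]2`. The step drawn here, read from left to right, is an azide-tetrazole ring closure.

Start with the reactant, a single molecule with no partner. It is a pyridine ring with N2 as its ring nitrogen. C9 is the ring carbon next to N2, and it carries the azide group through N6. The ring carbon on the other side of C9 carries an acetyl group. What does the azide group look like as drawn? It is an unbranched chain of three nitrogens: N6, then N1, then N8. N6 is joined to C9 by a single bond and to N1 by a double bond, and N1 is joined to N8 by a double bond. N1 bears a formal plus charge and N8 a formal minus charge.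

Now walk from N2 along the atoms: C9, N6, N1, N8. That is a path of five atoms, so a bond between its two ends closes a ring. Which bond is that? It is N2-N8, the one new bond of the step, between the ring nitrogen and the terminal nitrogen of the azide group. What has to be broken? No bond breaks, and every link of the azide chain stays in the product. C9-N6, drawn single in the reactant, gains double-bond character.

The product is a fused bicycle, with a new five-membered ring on the six-membered ring. The two rings share N2 and C9. N2 now bears three ring bonds, and the two formal charges are gone. The acetyl group is untouched by the step.

Barriers from the reactant at its lowest located minimum, in electronic energy, in the gas phase, on geometries optimised at B3LYP-D3(BJ)/def2-SVP. Between B3LYP-D3(BJ)/def2-SVP and B3LYP-D3(BJ)/def2-TZVP this step's barrier moves by +0.1 kcal/mol: from 19.0 kcal/mol to 19.1 kcal/mol. The class's own record, 355 steps computed alike: a median move of -0.1 kcal/mol, eight of ten from -0.5 kcal/mol to +0.7 kcal/mol: this step lies inside that span. Between B3LYP-D3(BJ)/def2-SVP and B3LYP-D3(BJ)/def2-TZVP the class's median move is small, -0.1 kcal/mol: on a next step of this class computed alike it is the allowance that counts: 0.8 kcal/mol around the barrier at B3LYP-D3(BJ)/def2-SVP with the median added, as in eight of ten or more of these steps. Tried on this step: 18.9 kcal/mol expected, 19.1 kcal/mol found at B3LYP-D3(BJ)/def2-TZVP: off by 0.2 kcal/mol, inside the allowance.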